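Which bonds change when this molecule rearranges, and what barrier do I write down for it?

Let us begin with the drawing, `CCC[S:1][O:4][CH2:6][C:9]#[C:7]C>>CCC[S@@:1]([C:7](C)=[C:9]=[CH2:6])=[O:4]`, and with what sits at the reacting atoms: a propyl chain on S1, a methyl group on C7, and two hydrogens on C6. The step drawn here, read from left to right, is a [2,3]-sigmatropic rearrangement of a propargylic sulfenate to an allenyl sulfoxide.

Now take the reactant, `C[C:7]#[C:9][CH2:6][O:4][S:1]CCC`, along its chain. S1 is divalent: it holds the propyl chain on one side and O4 on the other. O4 links S1 to the methylene carbon C6. C6 is joined by a single bond to C9, and C9 is triple-bonded to C7. C7 carries the methyl group and has no bond to sulfur in the reactant. So five atoms, S1, O4, C6, C9 and C7, lie in one open chain, with S1 and C7 at its two ends.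

Those two ends are the atoms that bond: C7-S1 is the new bond. C6-O4 breaks in the same step, so one bond forms and one breaks. Three further bonds change order as drawn. O4-S1 rises to a double bond. C9-C6 rises to a double bond. C7-C9 goes from a triple bond to a double bond. At the saddle point, the reacting atoms form a ring of five atoms.

What is new in the product, `[CH2:6]=[C:9]=[C:7](C)[S@@:1](=[O:4])CCC`, is a run of two adjacent double bonds from the methylene end C6 through C9 to C7, with C7 now bearing the methyl group and sulfur. S1 now bears the propyl chain, C7 and a doubly bonded O4, and it is drawn with a defined configuration.

The geometries come from B3LYP-D3(BJ)/def2-SVP; the barriers, electronic energies in the gas phase, count from the reactant at its lowest located minimum. -1.9 kcal/mol: by so much this step's barrier moves from M06-2X/def2-TZVP, 25.8 kcal/mol, to ωB97M-V/def2-TZVP, 23.9 kcal/mol. The 66 steps of its class computed alike show -1.8 kcal/mol in the median for that change, eight of ten between -2.5 kcal/mol and -1.5 kcal/mol: this step lies inside that span. What to allow for on a next step of this class computed alike: 0.7 kcal/mol around the barrier at M06-2X/def2-TZVP with the class's median added, as in eight of ten or more of these steps. On this step itself 25.8 kcal/mol with the median added gives 24.0 kcal/mol, 0.1 kcal/mol from the 23.9 kcal/mol at ωB97M-V/def2-TZVP: within that allowance; taken as it is, the barrier at M06-2X/def2-TZVP misses that at ωB97M-V/def2-TZVP by 1.9 kcal/mol; this step is itself among the 66 steps counted.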